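Start with what sits on the diene, `CO[C:8](=[CH2:1])/[CH:4]=[CH:7]/c1ccccc1`. The methoxy group is on the internal carbon C8, the phenyl ring is on the terminus C7, and the other terminus, C1, is a plain methylene end. C4 carries a hydrogen and lies between C8 and C7. The partner is cyanoacetylene, `N#C[C:3]#[CH:5]`, an alkyne with the cyano group on C3 and a hydrogen on C5. The alkyne has two different ends, so it can join the diene in two ways.

Path 1 is drawn as `CO[C:8](=[CH2:1])/[CH:4]=[CH:7]/c1ccccc1.N#C[C:3]#[CH:5]>>CO[C:8]1=[CH:4][C@H:7](c2ccccc2)[C:3](C#N)=[CH:5][CH2:1]1`. Here C1-C5 and C7-C3 are the new bonds. In this product the cyano-bearing carbon C3 is bonded directly to the phenyl-bearing carbon C7. Path 2 is drawn as `CO[C:8](=[CH2:1])/[CH:4]=[CH:7]/c1ccccc1.N#C[C:3]#[CH:5]>>CO[C:8]1=[CH:4][C@@H:7](c2ccccc2)[CH:5]=[C:3](C#N)[CH2:1]1`. Here C1-C3 and C7-C5 are the new bonds. In this product C3 is bonded to the methylene carbon C1, and C5, still with its hydrogen, stands between C3 and the phenyl-bearing carbon C7. Both products are six-membered rings, with the methoxy group on one ring double bond and the cyano group on the other. On both paths C8-C4 rises to a double bond. C1-C8 drops to a single bond, C4-C7 drops to a single bond, and C3-C5 drops from a triple to a double bond.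

Which pairing looks best from the drawing alone? The forecaster reasoned that the methoxy group and the phenyl ring would work together to make C1 the most nucleophilic carbon of the diene. It thought that the cyano group would polarize the triple bond and leave the empty orbital largest on the remote carbon C5. The forecaster argued that C1 meeting C5 would be the best-matched contact, and that path 2 would be a mismatch costing energy. The forecaster expected that path 1 would have the lower barrier.

Unless something else is named, barriers are counted from the separated molecules and given in electronic energy, in the gas phase, at ωB97M-V/def2-TZVP//B3LYP-D3(BJ)/def2-SVP. On the two barriers, the blind forecast that path 1 would have the lower barrier does not hold: the barrier in electronic energy above the separated molecules at ωB97M-V/def2-TZVP//B3LYP-D3(BJ)/def2-SVP in the gas phase on path 1, 20.0 kcal/mol, and that on path 2, 20.1 kcal/mol, are about the same. Put as a gap, the barrier in electronic energy above the separated molecules at ωB97M-V/def2-TZVP//B3LYP-D3(BJ)/def2-SVP in the gas phase of path 2 and that of path 1 lie 0.1 kcal/mol apart, which counts as about the same. Path 1 and path 2 lie too close to name a winner.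

Each transition state is still worth reading bond by bond, around its ring of six atoms. Charges are IAO charges and bond orders are Wiberg bond orders in the IAO basis, at B3LYP-D3(BJ)/def2-SVP. The transition state is early in both paths.

Take the new bonds of path 1. C1-C5 has covered 45% of the way to its product bond order at the transition state of path 1, while C7-C3 has covered 10% of the way to its product bond order. C1-C5 is further along than C7-C3 at the transition state of path 1.

Now the new bonds of path 2. C1-C3 has covered 29% of the way to its product bond order at the transition state of path 2, while C7-C5 has covered 32% of the way to its product bond order. C7-C5 and C1-C3 are about equally far along at the transition state of path 2.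

Next, the atoms at the ends of the diene. The two paths are about the same in the charge on C1 and the charge on C7, all at the transition state. The two alkyne carbons show C5 with a charge of -0.14 e at the transition state of path 1 and C3 with a charge of -0.13 e. The same two atoms show C5 with a charge of -0.16 e at the transition state of path 2 and C3 with a charge of -0.08 e.

Now the two products. The reaction energy in electronic energy between the separate, relaxed molecules of the two sides at ωB97M-V/def2-TZVP//B3LYP-D3(BJ)/def2-SVP in the gas phase on path 1, -65.4 kcal/mol, and that on path 2, -65.2 kcal/mol, are about the same. One last comparison of barriers remains: the barrier in electronic energy above the separated molecules at B3LYP-D3(BJ)/def2-SVP in the gas phase on path 1, 10.2 kcal/mol, is lower than that on path 2, 15.1 kcal/mol.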